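Notes to self, the step as drawn: `C[C:8]#[N+:3][CH-:7]/[CH:9]=[C:1](/Cl)[CH3:6]>>C/[CH:8]=[N:3]/[CH:7]=[CH:9]\[C:1](Cl)=[CH2:6]`. As drawn, from left to right, this step is a [1,6] shift of hydrogen from a methyl group, cis to the dipole on the far carbon of the vinyl group, to the nitrile carbon of a C-vinyl nitrile ylide, giving a 2-azatriene. C6 is the methyl carbon holding H6, and it sits on C1, which also carries the chlorine and is double-bonded to C9. C9 bears one hydrogen and joins C7, the formally negative carbon, which also bears one hydrogen and is attached to the formally positive N3. C8 carries the second methyl group and is triply bonded to N3. H6 passes from C6 to C8: the H6-C6 bond breaks and the H6-C8 bond forms. C6-C1 rises to a double bond, C9-C7 rises to a double bond, and C1-C9 drops to a single bond. In the product, C6 is a methylene end, C8 bears the former H6 and its methyl group with a double bond to N3, and neither N3 nor C7 carries a formal charge. As its zero a barrier has the reactant at its lowest located minimum; the level is B3LYP-D3(BJ)/def2-SVP throughout, and the kind of energy is electronic; the geometries are those optimised in the gas phase, and a solvent model enters by single-point energies on them. The barrier of this step is 12.8 kcal/mol in the gas phase, 13.9 kcal/mol in a conductor-like polarizable continuum model of acetonitrile: the change of medium shifts the barrier by +1.1 kcal/mol. With 166 steps of this class counted, this change of medium moves the barrier by +1.2 kcal/mol in the median; +0.8 kcal/mol to +1.5 kcal/mol covers eight of ten steps; this step, itself counted, lies within that span. If a further step of this class is in question, the estimate of the barrier in the conductor-like model of acetonitrile is the value in the gas phase plus 1.2 kcal/mol; the margin that goes with the estimate is 0.4 kcal/mol, the span's greatest distance from the median; what the margin covers is the shift's spread among the counted steps, not a model's error. With this step's own numbers the rule reads 12.8 kcal/mol plus 1.2 kcal/mol, or 14.0 kcal/mol, while the conductor-like model of acetonitrile gives 13.9 kcal/mol, a distance of 0.1 kcal/mol, inside the margin; without the 1.2 kcal/mol of the rule the gap is 1.1 kcal/mol.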